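Let us put both molecules on the board and read them as drawn. The first partner is `[H]/N=[CH:4]/[O:1]C`: C4 carries one hydrogen, a double bond to an imine nitrogen that bears its own hydrogen, and the methoxy oxygen O1. The second is `C=[C:6]=[N:2]C`: C6 is the middle carbon of a cumulated system, with a terminal methylene group on one side and N2, which bears a methyl group, on the other. The product is `[H]/N=[CH:4]/[N:2](C)[C:6](=C)[O:1]C`. In it N2 is attached to C4, and the methoxy group has moved over to C6, which keeps its methylene group.

So the bookkeeping is this. N2-C4 forms. C6-O1 forms. C4-O1 breaks. The four atoms N2, C4, O1 and C6 are joined in a loop by these bonds and by the N2-C6 link of the second partner, and at the transition state the reacting atoms form a ring of four atoms.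

What is open? Where along the path does the transition state lie? What do the three bonds look like there? How high is the barrier? And does C4 let go of O1 as it takes on N2, or does one of these events wait for the other?

Two conventions are needed to read what comes next. For the bonds, bond orders are Wiberg bond orders in the IAO basis. For the energies, barriers are counted from the complex of the two partners; unless something else is named they are given in electronic energy, in the gas phase, at B3LYP-D3(BJ)/def2-SVP.

We walk from the reactant end to the top and look at the four-membered loop there, at each of its three changing sides. In the calculation, 31% into the stretch of the path in which the bonds change, the electronic energy at B3LYP-D3(BJ)/def2-SVP in the gas phase stands at 51.2 kcal/mol above the complex of the two partners; N2-C4 is 1.94 Å long (bond order 0.37), C6-O1 is 1.62 Å long (0.61), C4-O1 is 1.55 Å long (0.70). That point is the saddle point, and the climb to it comes out as a 51.2 kcal/mol barrier in electronic energy above the complex of the two partners at B3LYP-D3(BJ)/def2-SVP in the gas phase. A single-point energy on the same geometry gives a 53.5 kcal/mol barrier in electronic energy above the complex of the two partners at ωB97M-V/def2-TZVP//B3LYP-D3(BJ)/def2-SVP in the gas phase.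

Now the question about C4, the one carbon that both receives a new partner and gives up an old one. As for the exchange at that carbon, along the path C4-O1 and N2-C4 change together.

What remains is the product end. There we look at whether O1 is still in contact with C4, at the lengths the two new bonds have settled to, and at where the energy stands against the starting complex. Close to the end of the path, 99% into the stretch of the path in which the bonds change, the electronic energy at B3LYP-D3(BJ)/def2-SVP in the gas phase stands at 13.1 kcal/mol below the complex of the two partners; N2-C4 is 1.41 Å long (bond order 1.03), C6-O1 is 1.37 Å long (1.01), C4-O1 is 2.38 Å long (0.03).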